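Bonds to make, in `C=C/[CH:5]=[N+:4](\C)[CH2-:1].COC[C:3]#[CH:9]>>C=C[C@H:5]1[N:4](C)[CH2:1][CH:9]=[C:3]1COC`: C5-C3 and C1-C9 both form. None is drawn as breaking outright. C5-N4 drops to a single bond. The triple bond C3-C9 ends as a double bond. I check the product, `C=C[C@@H]1C(COC)=CCN1C`, and count a ring of five atoms.

Now the one change. The partner here is `[CH:9]#[C:3]COC`, and the group on C3 is methoxymethyl. In the other member the partner is `[CH:9]#[C:3]OC`, and the group on C3 is methoxy. I keep `C=C/C=[N+](/[CH2-])C` the same in both. C3 gains a bond, and the varied group sits right on it. In the methoxy member oxygen is attached to C3 directly. In the methoxymethyl member a methylene stands between them.

What does that do to the barrier? What happens at the new bonds? What charge sits on C3 and on C9? I hold those open.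

I need energies now. Unless something else is named, barriers are counted from the separated molecules and given in electronic energy, in the gas phase, at ωB97M-V/def2-TZVP//B3LYP-D3(BJ)/def2-SVP. I go to the calculation, where from the methoxy member to the methoxymethyl member the barrier in electronic energy above the separated molecules at ωB97M-V/def2-TZVP//B3LYP-D3(BJ)/def2-SVP in the gas phase goes down by 2.1 kcal/mol, from 0.6 kcal/mol to -1.5 kcal/mol.

Now I look at each saddle point in turn. In both members the reacting atoms form a ring of five atoms. I need a convention for bonds and charges. The charges are IAO charges and the bond orders are of Wiberg's kind, in the IAO basis, at B3LYP-D3(BJ)/def2-SVP. My next question is the position on the path: in the calculation, the transition state is early in both members.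

I take C5-C3 now, the bond on the changed atom. I set it against C1-C9 in the methoxy member. There, C1-C9 and C5-C3 are about equally far along at the transition state of the methoxy member. How evenly do the two new bonds grow in each member? The synchronicity at the transition state of the methoxy member, 0.95, is larger than that at the transition state of the methoxymethyl member, 0.79. Next, the two members are about the same in the mean share of their change in bond order that the two forming bonds have made, the charge on C5 and the charge on C1, all at the transition state. I note that and move on.

Now the changed atom itself. What charge does C3 carry? The charge on C3 at the transition state of the methoxy member, 0.11 e, is more positive than that at the transition state of the methoxymethyl member, -0.09 e. And C9, its partner in the triple bond? The charge on C9 at the transition state of the methoxymethyl member, -0.25 e, is more positive than that at the transition state of the methoxy member, -0.36 e.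

Where does each member end? The reaction energy in electronic energy between the separate, relaxed molecules of the two sides at ωB97M-V/def2-TZVP//B3LYP-D3(BJ)/def2-SVP in the gas phase for the methoxymethyl member, -84.7 kcal/mol, is higher than that for the methoxy member, -93.7 kcal/mol. I also check the barrier with the method of the geometry: the barrier in electronic energy above the separated molecules at B3LYP-D3(BJ)/def2-SVP in the gas phase for the methoxymethyl member, -3.6 kcal/mol, is lower than that for the methoxy member, -0.6 kcal/mol.

Does the charge on C9 at the transition state go along with the barrier here?

In this pair the lower barrier in electronic energy above the separated molecules at ωB97M-V/def2-TZVP//B3LYP-D3(BJ)/def2-SVP in the gas phase goes with the less negative charge on C9 at the transition state.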